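`C#[C:7][C:1](=C)/[N:3]=[CH:6]/C>>C=[C:1]=[N+:3]=[C-:6]C.C#[CH:7]`

On the way to the transition state, does the inner carbon of the ethynyl group undergo the greatest change toward negative charge?

The reactant `C#[C:7][C:1](=C)/[N:3]=[CH:6]/C` is an imine whose nitrogen bears a vinylidene carbon with an ethynyl group on it, and whose imine carbon bears a methyl group and a hydrogen. The products are `C=[C:1]=[N+:3]=[C-:6]C` and acetylene, `C#[CH:7]`. C7-H6 forms, while C6-H6 and C1-C7 break.

For the product side, at the product end of the path the product molecules lie side by side in one complex.

In e, and in the order reactant end of the path, transition state, product end, the named atoms bear these IAO charges, at B3LYP-D3(BJ)/def2-SVP: C6 0.06, -0.02, -0.08; H6 0.11, 0.16, 0.20; C7 -0.05, -0.18, -0.19; C1 0.09, 0.10, 0.09; N3 -0.27, -0.09, -0.03.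

C7 is the ethynyl carbon bonded to the vinylidene carbon in the reactant and to the transferred hydrogen in acetylene; the largest shift toward negative charge among the named atoms on the way to the transition state is C7's: 0.13 e.

N3 is the imine nitrogen, which sits between the two carbons that give up a substituent and is drawn with a positive formal charge in the cumulene product; the largest shift toward positive charge among the named atoms on the way to the transition state is N3's: 0.18 e.

Once more in the order reactant end of the path, transition state, product end, the bonds that change have these Wiberg orders (IAO basis, at B3LYP-D3(BJ)/def2-SVP): C7-H6 0.01, 0.82, 0.91; C6-H6 0.91, 0.12, 0.03; C1-C7 1.08, 0.28, 0.01; C1-N3 1.09, 1.52, 1.80.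

C7-H6 joins the ethynyl carbon to the hydrogen that was on the imine carbon, and C1-C7 is the link of the ethynyl group to the chain; among the bonds that form or break the one furthest along at the transition state is C7-H6, which forms, at 90% of its change in bond order; the one least far along is C1-C7, which breaks, at 74%.

The transition state has a single imaginary frequency of 348i cm-1; of the stretching of the three forming and breaking bonds in that mode C1-C7 makes up the largest share, 95%.

Added up over the changing bonds that end at one atom, the Wiberg orders at the reactant end of the path, at the transition state and at the product end come to: C7 (C7-H6 and C1-C7): 1.09, 1.10, 0.92, at the transition state neither lowest nor highest by as much as 0.10.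

For the release of acetylene from the imine chain the calculation gives an 83.2 kcal/mol barrier in electronic energy above the minimum at the reactant end of the path at ωB97M-V/def2-TZVP//B3LYP-D3(BJ)/def2-SVP in the gas phase.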